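The first thought on seeing `[CH:2]#[N+:5][NH-:3].CCC[C:8](C)=[CH2:6]>>CCC[C@:8]1(C)[CH:2]=[N:5][NH:3][CH2:6]1` is of a new five-membered ring. The drawing has C2-C8 and N3-C6 forming as new bonds in the same step, and no bond breaks. The step drawn here, read from left to right, is a 1,3-dipolar cycloaddition of a nitrile imine to an alkene. Partner A is `[CH:2]#[N+:5][NH-:3]`, which bears C2, N3 and N5, and partner B is `[CH2:6]=[C:8](C)CCC`, which bears C6 and C8. In partner A, C2 is the carbon end and N3 the nitrogen end, with N5 between them. In partner B, C6 is the bare methylene end, and C8 carries a methyl and a propyl group.

The forecaster reasoned that the step should release a lot of energy because two new bonds would form and none would break. It concluded that the transition state should be early. It expected both forming bonds to be long at that point. The forecaster argued that C8 would be the awkward end because it carries those two groups. It expected N3-C6 to be shorter than C2-C8 at the transition state. The forecaster judged that a good electronic match between the partners should offset the cost at C8. It guessed a figure for the barrier from the complex of the two partners.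

Now to the calculation. What a synthetic chemist wants to see is the top of the climb, and here that point is a true saddle, with a single imaginary frequency of 391i cm-1. Take the carbon-carbon contact to begin with. The optimised structure has C2-C8 measuring 2.29 Å at the transition state. The forecast of 2.40 Å for C2-C8 proved 0.11 Å too long, which counts as a hit. Then comes the contact between nitrogen and the methylene end, with N3-C6 measuring 2.41 Å. The forecast of 2.20 Å for N3-C6 proved 0.21 Å too short. The guess that N3-C6 would be shorter than C2-C8 at the transition state did not hold. For scale, the finished ring has C2-C8 measuring 1.53 Å at the product end of the path and N3-C6 measuring 1.47 Å. The motion at the saddle involves both contacts: C2-C8 makes up 66% of the stretching of the two forming bonds in the imaginary mode, and N3-C6 makes up 34% of the stretching of the two forming bonds in the imaginary mode.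

Lengths are only one way to look at this point, so the bonding comes next. For the bonds themselves, the charges are IAO charges and the bond orders are of Wiberg's kind, in the IAO basis, at B3LYP-D3(BJ)/def2-SVP. The saddle point has C2-C8 with a bond order of 0.26 at the transition state and N3-C6 with a bond order of 0.24. Inside the partners, the computed structure has C2-N5 with a bond order of 2.11, C8-C6 with a bond order of 1.64 and N5-N3 with a bond order of 1.48. C2-C8 stands at 27% of its change in bond order, and N3-C6 stands at 24% of its change in bond order. The two forming bonds have made 25% of their change in bond order on average. The blind forecast that the transition state would be early holds: this is an early transition state. Along the path the bonds change in one stage.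

Charges are worth a look at the two ends of partner A, each beside its starting value. The carbon end has -0.25 e on C2 at the reactant end of the path and -0.15 e on C2 at the transition state. The nitrogen end has -0.39 e on N3 at the reactant end of the path and -0.35 e on N3 at the transition state. Counted over whole molecules, the saddle point has a net charge of 0.01 e on partner A at the transition state and a net charge of -0.01 e on partner B at the transition state.

Energies come next, and unless something else is named, an energy here is an electronic energy at ωB97M-V/def2-TZVP on geometries from B3LYP-D3(BJ)/def2-SVP in the gas phase and a barrier is counted from the complex of the two partners. The frontier orbitals are the place to start. Partner A has the HOMO of partner A at -6.5 eV at B3LYP-D3(BJ)/def2-SVP and the LUMO of partner A at -0.7 eV at B3LYP-D3(BJ)/def2-SVP. Partner B has the HOMO of partner B at -6.7 eV at B3LYP-D3(BJ)/def2-SVP and the LUMO of partner B at 0.5 eV at B3LYP-D3(BJ)/def2-SVP. The gap from the HOMO of partner B to the LUMO of partner A at B3LYP-D3(BJ)/def2-SVP, 6.0 eV, is smaller than the gap from the HOMO of partner A to the LUMO of partner B at B3LYP-D3(BJ)/def2-SVP, 7.0 eV.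

Each molecule also has to change shape to reach the saddle point, and that has a price. The bill opens with 12.5 kcal/mol of electronic energy to distort partner A into its transition-state shape at B3LYP-D3(BJ)/def2-SVP in the gas phase. Next comes 6.2 kcal/mol of electronic energy to distort partner B into its transition-state shape at B3LYP-D3(BJ)/def2-SVP in the gas phase. Against those two charges stands an electronic interaction energy of -10.4 kcal/mol between the two distorted partners at the transition state at B3LYP-D3(BJ)/def2-SVP in the gas phase.

The far end of the path is the ring itself, and the calculation has a -61.0 kcal/mol reaction energy in electronic energy between the minima at the two ends of the path at ωB97M-V/def2-TZVP//B3LYP-D3(BJ)/def2-SVP in the gas phase. That leaves the climb, which comes with two figures. One is a barrier that comes to 8.2 kcal/mol in electronic energy above the separated molecules at B3LYP-D3(BJ)/def2-SVP in the gas phase. The other is a barrier that comes to 15.7 kcal/mol in electronic energy above the complex of the two partners at ωB97M-V/def2-TZVP//B3LYP-D3(BJ)/def2-SVP in the gas phase. The blind forecast of 12.0 kcal/mol for the barrier in electronic energy above the complex of the two partners at ωB97M-V/def2-TZVP//B3LYP-D3(BJ)/def2-SVP in the gas phase proved 3.7 kcal/mol too low.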